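`COC(=O)[N-:1]/[N+:5](C)=[N:6]/C.c1csc([C:8]#[CH:4])c1>>COC(=O)[N:1]1[N:5](C)[N:6](C)[CH:4]=[C:8]1c1cccs1`

`COC(=O)[N-:1]/[N+:5](C)=[N:6]/C.COC[C:8]#[CH:4]>>COC[C:8]1=[CH:4][N:6](C)[N:5](C)[N:1]1C(=O)OC`

The two reactions shown share their class: either one, taken from left to right as drawn, is a 1,3-dipolar cycloaddition of an azimine to an alkyne.

The single change between the two reactions lies in the group on C8: the 2-thienyl member has a 2-thienyl group there, the methoxymethyl member a methoxymethyl group. Two molecules stand on the left-hand side of each reaction. One, in both members, is the azimine, a chain of the three nitrogen atoms N1, N5 and N6: N1 bears a methoxycarbonyl group and the formal negative charge, N5 bears a methyl group and the formal positive charge, and N6, doubly bonded to N5, bears a methyl group. The other is a terminal alkyne, with a hydrogen on C4 and the varied group on C8, and with a triple bond C4-C8. One molecule stands on the right-hand side of each reaction: a neutral ring of five atoms, N1, N5, N6, C4 and C8. Two bonds are new there, N6-C4 and N1-C8. N6-N5 drops to a single bond, and C4-C8 is a double bond on this side. The formal charges on N1 and N5 are gone. On both sides the varied group sits directly on C8, an atom whose bonds change; on the right-hand side C8 is the ring carbon bonded to N1 and C4. The 2-thienyl group is bound to C8 through the ring carbon next to its sulfur, the methoxymethyl group through its methylene carbon.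

The level B3LYP-D3(BJ)/def2-SVP and the gas phase are common to the four reaction energies; neither kind of energy has structures of its own: structures and harmonic frequencies are those of B3LYP-D3(BJ)/def2-SVP; for both members the reaction energy is taken between the separate, relaxed molecules of the two sides, right-hand side less left-hand side; which member has the lower, that is the more negative, reaction energy is said only for differences above 1.0 kcal/mol; a molecule's zero-point-corrected energy takes in, beside the electronic energy, the energy that its harmonic vibrations keep at absolute zero. For the reaction energy in electronic energy the calculation returns -63.7 kcal/mol for the 2-thienyl member and -66.3 kcal/mol for the methoxymethyl member: the methoxymethyl member is lower in reaction energy by 2.6 kcal/mol. In the zero-point-corrected energy the 2-thienyl member shows a reaction energy of -60.0 kcal/mol, the methoxymethyl member one of -62.3 kcal/mol; the difference comes to 2.3 kcal/mol, and the lower value belongs to the methoxymethyl member. The difference, the methoxymethyl member's reaction energy less the 2-thienyl member's, is what a formal exchange would cost or give: the methoxymethyl member's reaction forwards together with the 2-thienyl member's backwards. On going from electronic energy to the zero-point-corrected energy the reaction energy of the 2-thienyl member shifts by +3.7 kcal/mol, the one of the methoxymethyl member by +4.0 kcal/mol; that takes the difference from -2.6 kcal/mol to -2.3 kcal/mol: a change of 0.3 kcal/mol. For this class the count runs over 590 pairs, which draw on 390 reactions: by size, reaction energies shift by 4.0 kcal/mol in the median and differences change by 0.2 kcal/mol; eight in ten differences change by no more than 0.4 kcal/mol; of 463 pairs with a lower member in electronic energy, that member is still the lower in the zero-point-corrected energy in 447, the other one in none, and the call is too close in 16; this pair is one of the pairs counted for the class. On a further pair from this class, the difference in electronic energy serves as the estimate in the zero-point-corrected energy, to within 0.4 kcal/mol eight times out of ten; the lower member stays the lower in 447 of 463 pairs that can be ranked; single reaction energies are shifted at least twice as much, 4.0 kcal/mol against 0.2 kcal/mol in the median; what is measured is the change of the kind of energy, not the error of the harmonic treatment. This pair's own difference changes by 0.3 kcal/mol between the two settings, within the rule's 0.4 kcal/mol; and the methoxymethyl member keeps the lower reaction energy from electronic energy to the zero-point-corrected energy.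

How often such an estimate holds was counted on some computed cases of the class; for further cases it may hold less often.

On the same geometries the more reliable ωB97M-V/def2-TZVP gives electronic reaction energies of -62.3 kcal/mol for the 2-thienyl member and -64.2 kcal/mol for the methoxymethyl member.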